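`Fc1cccc([N:5]=[N+:1]=[N-:6])c1.COC(=O)C[C:4]#[CH:8]`

Both reactions start from the same alkyne, `[CH:8]#[C:4]CC(=O)OC`, and both join it to an azide in the same sense. C8 is the terminal alkyne carbon and bears a hydrogen, and C4 is the inner alkyne carbon and bears the methylene group of the ester side chain. In the azide, N1 is the central nitrogen, N6 is the terminal nitrogen and N5 carries the organic group. Two bonds form, N5-C4 and N6-C8, and the product is a triazole with a ring of five atoms. C4-C8, a triple bond in the alkyne, is a ring bond in the product, and so is N1-N6. For the 3-fluorophenyl member the reaction as drawn is `Fc1cccc([N:5]=[N+:1]=[N-:6])c1.COC(=O)C[C:4]#[CH:8]>>COC(=O)C[c:4]1[n:5](-c2cccc(F)c2)[n:1][n:6][cH:8]1`. In the cyanomethyl member the azide is `N#CC[N:5]=[N+:1]=[N-:6]`, and all else stays as it was.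

The one change is the group on N5. A ring carbon of the 3-fluorophenyl group is bonded to N5 in one member, and the methylene carbon of the cyanomethyl group is bonded to N5 in the other. The change therefore sits directly on an atom that gains a bond. What does it do to the barrier? Does it touch only the new bond at N5, or also the new bond at the other end of the azide? What happens to the charge on N5, and where does the step end?

Energies are given in electronic energy at ωB97M-V/def2-TZVP//B3LYP-D3(BJ)/def2-SVP in the gas phase and a barrier is counted from the separated molecules, unless something else is named. For the barrier itself, from the cyanomethyl member to the 3-fluorophenyl member the barrier in electronic energy above the separated molecules at ωB97M-V/def2-TZVP//B3LYP-D3(BJ)/def2-SVP in the gas phase goes up by 1.1 kcal/mol, from 15.7 kcal/mol to 16.8 kcal/mol.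

The transition states come next. The bond orders are of Wiberg's kind, in the IAO basis and the charges are IAO charges, at B3LYP-D3(BJ)/def2-SVP. The transition state is early in both members. How far has N5-C4, the new bond at the atom bearing the group, come in each member? And how far has N6-C8, the new bond at the terminal nitrogen, come? The two members are about the same in the share of its change in bond order that N5-C4 has made, the share of its change in bond order that N6-C8 has made, the charge on N6, the charge on C4 and the charge on C8, all at the transition state.

One reacting atom remains, the one that carries the group. At N5, the charge on N5 at the transition state of the 3-fluorophenyl member, -0.20 e, is more positive than that at the transition state of the cyanomethyl member, -0.23 e.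

Both paths end at a triazole with the group on N5 and the ester side chain on C4. For this end of the step, the reaction energy in electronic energy between the separate, relaxed molecules of the two sides at ωB97M-V/def2-TZVP//B3LYP-D3(BJ)/def2-SVP in the gas phase for the cyanomethyl member, -78.2 kcal/mol, is lower than that for the 3-fluorophenyl member, -72.6 kcal/mol.

A second pair of barriers comes from the method of the geometry optimisations: the barrier in electronic energy above the separated molecules at B3LYP-D3(BJ)/def2-SVP in the gas phase for the cyanomethyl member, 8.7 kcal/mol, is lower than that for the 3-fluorophenyl member, 10.2 kcal/mol.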